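How far can the barrier of one reaction step differ when only the level of theory differs?

Let us begin with the structures, and take this step: `CC/[CH:2]=[N+:7](/C)[O-:8].CNC(=O)[CH:3]=[CH2:5]>>CC[C@@H:2]1[N:7](C)[O:8][CH2:5][C@@H:3]1C(=O)NC`. C2 carries an ethyl group and a hydrogen, and it is double-bonded to N7. N7 carries a methyl group and a formal positive charge, and O8, bonded to N7, carries a formal negative charge. On the other molecule, C3 carries the methylcarbamoyl group, and C5 is the methylene end of the double bond C3-C5.

Reading across the arrow, two bonds form, C2-C3 and O8-C5. C2-N7 drops to a single bond, and C3-C5 drops to a single bond. As drawn, from left to right, this step is a 1,3-dipolar cycloaddition of a nitrone to an alkene.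

To talk about a barrier we need the saddle point between the two sides. The calculation located it at B3LYP-D3(BJ)/def2-SVP, and the minima on both sides were optimised at that level as well. At that saddle point the reacting atoms form a ring of five atoms, and its shape is exo, with the amide carbonyl group s-trans to the reacting double bond C3-C5. Every other level you meet below is a single point on those same geometries: the structures stay as they are, and only the energy is evaluated anew.

That leaves two open questions. What does going from the geometry's own level to each of the others do to the barrier? And how high is the barrier at each level? One convention comes first: unless something else is named, barriers are counted from the separated molecules and given in electronic energy, in the gas phase, at B3LYP-D3(BJ)/def2-SVP.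

Take the shifts in turn, and start with B3LYP/6-31G(d). In electronic energy in the gas phase, the change from B3LYP-D3(BJ)/def2-SVP to B3LYP/6-31G(d)//B3LYP-D3(BJ)/def2-SVP raises the barrier, counted from the separated molecules, by 9.5 kcal/mol.

Now the basis set stays as it was at the geometry's own level, and the functional is another. In electronic energy in the gas phase, the change from B3LYP-D3(BJ)/def2-SVP to PBE0-D3(BJ)/def2-SVP//B3LYP-D3(BJ)/def2-SVP lowers the barrier, counted from the separated molecules, by 1.4 kcal/mol.

Then comes PBE0-D3(BJ)/def2-TZVP, with that same functional and another basis set. In electronic energy in the gas phase, the change from B3LYP-D3(BJ)/def2-SVP to PBE0-D3(BJ)/def2-TZVP//B3LYP-D3(BJ)/def2-SVP raises the barrier, counted from the separated molecules, by 2.8 kcal/mol.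

With the shifts told, the barriers themselves can stand side by side, in the same order, behind the value at the geometry's own level. One set of structures, the saddle point and the minima on both sides as optimised at B3LYP-D3(BJ)/def2-SVP, gives a barrier in electronic energy above the separated molecules in the gas phase of 7.3 kcal/mol at B3LYP-D3(BJ)/def2-SVP, 16.8 kcal/mol at B3LYP/6-31G(d), 5.9 kcal/mol at PBE0-D3(BJ)/def2-SVP and 10.1 kcal/mol at PBE0-D3(BJ)/def2-TZVP.

And what lies between the two sides of the step, the separate reactants and the product? The calculation has a -30.9 kcal/mol reaction energy at B3LYP-D3(BJ)/def2-SVP in the gas phase, in electronic energy, between the separate, relaxed molecules of the two sides. The first of the other levels comes out with a -23.2 kcal/mol reaction energy at B3LYP/6-31G(d)//B3LYP-D3(BJ)/def2-SVP in the gas phase, in electronic energy, between the separate, relaxed molecules of the two sides. Next stands a -37.8 kcal/mol reaction energy at PBE0-D3(BJ)/def2-SVP//B3LYP-D3(BJ)/def2-SVP in the gas phase, in electronic energy, between the separate, relaxed molecules of the two sides. The series closes with a -31.2 kcal/mol reaction energy at PBE0-D3(BJ)/def2-TZVP//B3LYP-D3(BJ)/def2-SVP in the gas phase, in electronic energy, between the separate, relaxed molecules of the two sides.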